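On the reactant side of `[H]/[N:3]=[CH:5]/[C:8](O)=[C:1](\N)O>>N[CH:1](O)[C:8](O)=[C:5]=[NH:3]`, C1 carries an amino group and a hydroxyl group, its neighbour C8 carries a hydroxyl group, and C5 carries H5 and the imine nitrogen N3.

Sorted by what happens to the bonds, this step stands with steps that start from one molecule, from a public data set, recomputed at one level, in which likewise a carbon-hydrogen bond forms, a carbon-hydrogen bond breaks, a carbon-carbon single bond becomes a double bond and a carbon-carbon double bond becomes a single bond. Membership goes by the changing bonds and by which of them share an atom, not by what else the molecule bears; the largest member has 8 non-hydrogen atoms.

What kind of molecule is the reactant? It is an open chain of three carbons, C1, C8 and C5, capped by the imine nitrogen N3, which carries a hydrogen of its own. A double bond joins C1 to C8, a single bond joins C8 to C5, and a double bond joins C5 to N3.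

Which bonds change between these atoms? The C5-H5 bond breaks and the C1-H5 bond forms in the same step. C1 and C5 both stand next to C8, with C8 between them. C1-C8 drops to a single bond, and C8-C5 rises to a double bond. At the saddle point C1, C8, C5 and H5 form a four-membered ring, and N3 lies outside it.

What is new in the product? Two double bonds meet at C5, one to C8 and one to N3, and C5 bears no hydrogen. C1 now bears the former H5 beside its amino and hydroxyl groups.

One level throughout, B3LYP-D3(BJ)/def2-SVP, geometries and harmonic frequencies included; 298.15 K, an ideal gas at 1 atm; in this class one molecule passes through the saddle point; each barrier is taken from the minimum at the reactant end of the path. To reach a free energy of activation the electronic barrier is corrected for zero-point energy, for thermal enthalpy and, through minus the temperature times its change, for entropy. In free energy the barrier of this step reads 71.6 kcal/mol, in electronic energy 75.5 kcal/mol: they differ by the correction, -3.9 kcal/mol. -3.8 kcal/mol is the median correction over 194 of the class's steps, and -4.5 kcal/mol to -2.9 kcal/mol holds four in five of them; the step told here lies inside that range. With only the electronic barrier of a further step in hand: take off 3.8 kcal/mol, keep 0.9 kcal/mol as margin; at least four of five counted steps lay inside. Here: 71.7 kcal/mol with the median correction, 71.6 kcal/mol by the calculation: 0.1 kcal/mol apart, inside the margin.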